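What could the forecaster see, and what not? It had the drawn structures and the bonds that change, and it had no number from the calculation. The step as drawn is `c12C(=O)C[C@H](Sc1c(ccc2O)Cl)C/[CH:3]=[N:6]/c1ccc(F)cc1.[C@@H]1([C:1]([OH:4])=O)CCC[N:7]1[C:5]1=[CH:11]CCCC1>>C1C/[N+:7](=[C:5]2/CCCC[C@H:11]2[C@@H:3](C[C@@H]2CC(=O)c3c(O)ccc(Cl)c3S2)[NH:6]c2ccc(F)cc2)[C@@H](C1)[C:1](=O)[O-:4]`. The step is an addition of a proline enamine to an imine.

What can be read from the drawing alone? In the substrate, C3 is doubly bonded to N6, which bears the fluorophenyl ring. In the cyclohexanone proline enamine, N7 of the proline ring is joined to C5, C5 is doubly bonded to C11, and H4 sits on O4 of the carboxylic acid. On the right of the arrow, C3-C11 and N6-H4 are new bonds and H4-O4 is lost. There C5-C11 becomes single, C3-N6 falls to a single bond and N7-C5 becomes a double bond, with a positive formal charge on N7 and a negative one on O4. One question will be how far each bond has changed at the transition state; on that, GFN2-xTB supplied the Wiberg bond orders.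

What should the step cost? The forecaster reasoned that the acid would hold the imine nitrogen in a tight contact and so preorganise the reactants. The forecaster judged that C3 would be poorly activated until the proton moved onto N6. It assumed that the ring substituents on the enamine would add some cost. Separated charge should be poorly stabilised, but the forecaster reasoned that the developing iminium and carboxylate should stay in close contact and compensate each other.

And the lengths? The forecaster reasoned that the imine nitrogen would be a much better base than a carbonyl oxygen. The proton should be largely transferred at the transition state. That protonation was thought to drive the attack, so C3-C11 should be well advanced but clearly partial. Its length should be typical of an addition to an activated iminium-like acceptor.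

Now for what has to be checked. The neural network potential OrbMol v2 yielded energies and structures. Here gas-phase electronic energy is meant, measured from the partners' complex.

How high is the climb? The calculation arrives at a barrier that comes to 15.1 kcal/mol. The blind guess of 11.5 kcal/mol for the barrier proved 3.6 kcal/mol too low. And the balance between the two sides? Next comes a reaction energy that comes to -0.9 kcal/mol between the path's two minima. A single conformer and arrangement of the partners was followed, and a lower one may exist.

What must be known about the bonds? On the enamine side, the transition state shows a bond order of 1.47 for C5-C11 at the transition state and a bond order of 1.29 for N7-C5. On the imine and carboxyl sides, it has a bond order of 1.47 for C3-N6 and a bond order of 1.40 for O4-C1.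

Where does the new carbon-carbon bond stand? The saddle point shows a C3-C11 distance of 2.35 Å at the saddle, and the optimised product has C3-C11 measuring 1.59 Å at the product end. The blind guess of 2.05 Å for C3-C11 in the transition structure proved 0.30 Å too short. The bonding across that gap amounts to a bond order of 0.26 for C3-C11.

Which atom holds the proton at the saddle point? The two bonds to H4 there carry a bond order of 0.75 for N6-H4 and a bond order of 0.13 for H4-O4. What do the distances add on the oxygen side? The reactant has H4-O4 at 0.99 Å at the path's start, and the saddle point has an H4-O4 length of 1.53 Å in the transition state. On the nitrogen side, the product has N6-H4 measuring 1.02 Å at the path's product end, and the saddle point has N6-H4 measuring 1.07 Å in the transition structure. The forecast of 1.15 Å for N6-H4 lay 0.08 Å too long. The potential mimics ωB97M-V in def2-TZVPD. A shift fitted to DFT on similar steps lowered the energy of the saddle point by three tenths of a kcal/mol. Electronic energies hold no zero-point energy, while a hydrogen moves in this step.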